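`Cc1cc2ccc[c:1]([NH:4][C:2](=[O:7])[CH2:8][C:3]3(CC(=O)O)CCCC3)c2[nH:5]1`

Read the drawing from the methyl group at its far end. That group sits on the pyrrole ring of an indole, and the ring nitrogen of the indole carries H5. The fused benzene ring bears N4 at C1, on the carbon beside the fusion carbon that holds the indole nitrogen. N4 carries H4 and joins C2, the carbonyl carbon that holds O7. From C2, the methylene C8 leads on to C3, a cyclopentane carbon that also bears an acetic acid arm. The moving part is C2-N4, and the whole question turns on that bond. No bond forms or breaks: this is a rotation around the carbon-nitrogen bond of an N-aryl amide. The forecast comes first, from the drawing alone, and the calculation then tests it. Both energies and geometries were produced by OrbMol v2 (a neural network potential).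

The forecaster took the partial double-bond character of the amide bond as the thing that set the barrier, and read the start as the usual trans secondary amide and the end as the less stable cis form. It began from a plain secondary amide in the gas phase and reasoned that an aryl group on nitrogen, competing for the lone pair, would bring the barrier down somewhat. Two features then pushed the estimate back up: H5 could reach O7 at the start, and twisting would break that contact, although the flexible acid arm might partly restore one to O7. The quaternary carbon C3 beside C8 added a little crowding as the aryl group swung past, though C8 buffered it. At the transition state the forecaster had the nitrogen lone pair leaving the carbonyl system and the nitrogen pyramidalising, with the axis growing, held back a little by donation from that lone pair into the indole ring.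

The zero is the first minimum, in gas-phase electronic energy. The calculation puts the motion at a barrier of 17.4 kcal/mol. One initial conformer underlies the barrier. End minus start comes to 0.7 kcal/mol, and the two count as level. On the barrier the forecaster gave 18.0 kcal/mol, which is 0.6 kcal/mol too high. The potential approximates ωB97M-V in def2-TZVPD. C1 and H4 trade places: C1 is on the side of O7 at the start, H4 at the end. The torsion angle O7-C2-N4-H4 goes from about 175° at the start to 67° in the transition structure and to about 10° at the end. At the saddle point the torsion angle O7-C2-N4-C1 comes to -67°; it is about 5° at the start and about 170° at the end. At the saddle point C1 and H4 straddle the carbonyl plane and lean toward O7. At the transition state C2-N4 comes to 1.44 Å; it is 1.36 Å at the start and 1.37 Å at the end. The forecast of 1.44 Å for the axis at the saddle point met the computed value. The angle sum at N4 goes from 359° at the start to about 345° at the transition state and to 356° at the end. The distance H5···O7 is 1.9 Å at the start, 2.2 Å at the saddle point and 4.2 Å at the end. The group joined through C1-N4 turns as well, and a turn about C2-C8 comes with the motion. The torsion N4-C2-C8-C3 runs from about -150° at the start to 170° at the transition state and to about 150° at the end. C2-C8 comes to 1.51 Å at the saddle point, against 1.52 Å at the start and 1.52 Å at the end. Just one of the two paths over the top was calculated.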